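We begin with the ring of six atoms in which the bonds change, and we write the step out on the board: `CS[c:8]1o[cH:4][cH:5][cH:3]1.c1ccc([N:9]=[O:6])cc1>>CS[C@@:8]12O[C@@H:4]([CH:5]=[CH:3]1)[O:6][N:9]2c1ccccc1`. As drawn, from left to right, this step is a hetero-Diels-Alder reaction of a diene with a heterodienophile. Going round that ring, we meet C8, C3, C5 and C4 of `CS[c:8]1[cH:3][cH:5][cH:4]o1`, then O6 and N9 of `[O:6]=[N:9]c1ccccc1`. C8 carries the methylthio group, and N9 carries the phenyl group. C8-N9 forms and C4-O6 forms, so two new bonds close the ring. C8-C3 and C5-C4 each drop to a single bond, C3-C5 rises to a double bond, and N9-O6 drops to a single bond. The oxygen of the five-membered ring now bridges C8 and C4 in `CS[C@@]12C=C[C@@H](ON1c1ccccc1)O2`. The transition state is exo, with phenyl as the reference group.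

So what do we mean when we say "the barrier" of this saddle point? How high is it, and from where do we count? What happens to the number when we keep the structures and replace the method, or the medium?

Before we quote an energy, we agree on the setting, unless another is named: electronic energy, ωB97M-V/def2-TZVP//B3LYP-D3(BJ)/def2-SVP, the gas phase, with a barrier measured from the separated molecules. The calculation gives a 20.3 kcal/mol barrier at ωB97M-V/def2-TZVP//B3LYP-D3(BJ)/def2-SVP in the gas phase, in electronic energy, above the separated molecules.

Now the starting point. The two partners can also sit together as a complex, and that minimum at the reactant end of the path is a zero of its own. From there, the climb comes out as a 24.0 kcal/mol barrier at ωB97M-V/def2-TZVP//B3LYP-D3(BJ)/def2-SVP in the gas phase, in electronic energy, above the complex of the two partners.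

How far apart do the two zeros lie at the level of the geometries? Counted from the complex of the two partners the barrier in electronic energy at B3LYP-D3(BJ)/def2-SVP in the gas phase is 8.1 kcal/mol higher than counted from the separated molecules. Keep basis-set superposition in mind: with a double-zeta basis, partners that sit close use each other's basis functions, so the complex and the saddle point both come out a few kcal/mol too low relative to the separated molecules.

Next we hold the structures still and replace the method. On the geometries optimised at B3LYP-D3(BJ)/def2-SVP, the saddle point's and those of the minima on both sides, the barrier in electronic energy above the separated molecules in the gas phase comes to 12.5 kcal/mol at B3LYP-D3(BJ)/def2-SVP, 12.9 kcal/mol at B3LYP-D3(BJ)/6-31G(d), 16.9 kcal/mol at B3LYP-D3(BJ)/def2-TZVP, 23.0 kcal/mol at ωB97X-D/def2-TZVP and 20.3 kcal/mol at ωB97M-V/def2-TZVP. We take the shifts one at a time. Staying with one functional, in electronic energy in the gas phase, the change from B3LYP-D3(BJ)/def2-SVP to B3LYP-D3(BJ)/6-31G(d)//B3LYP-D3(BJ)/def2-SVP moves the barrier, counted from the separated molecules, by 0.4 kcal/mol: the two values count as about the same. With that same functional, in electronic energy in the gas phase, the change from B3LYP-D3(BJ)/def2-SVP to B3LYP-D3(BJ)/def2-TZVP//B3LYP-D3(BJ)/def2-SVP raises the barrier, counted from the separated molecules, by 4.4 kcal/mol. Replacing the functional as well, in electronic energy in the gas phase, the change from B3LYP-D3(BJ)/def2-SVP to ωB97X-D/def2-TZVP//B3LYP-D3(BJ)/def2-SVP raises the barrier, counted from the separated molecules, by 10.5 kcal/mol.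

Last comes the medium. We take one solvent and then the other. At B3LYP-D3(BJ)/def2-SVP, in electronic energy, a conductor-like polarizable continuum model of acetonitrile in place of the gas phase moves the barrier, counted from the separated molecules, by 0.8 kcal/mol: the two values count as about the same. Then, at B3LYP-D3(BJ)/def2-SVP, in electronic energy, the SMD (solvation model based on density) continuum model of acetonitrile in place of the gas phase lowers the barrier, counted from the separated molecules, by 1.1 kcal/mol. Turning to the other solvent, at B3LYP-D3(BJ)/def2-SVP, in electronic energy, a conductor-like polarizable continuum model of toluene in place of the gas phase moves the barrier, counted from the separated molecules, by 0.3 kcal/mol: the two values count as about the same. Then, at B3LYP-D3(BJ)/def2-SVP, in electronic energy, the SMD (solvation model based on density) continuum model of toluene in place of the gas phase moves the barrier, counted from the separated molecules, by 0.5 kcal/mol: the two values count as about the same.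

And where does the step lead? The calculation reports a 7.3 kcal/mol reaction energy at B3LYP-D3(BJ)/def2-SVP in the gas phase, in electronic energy, between the minima at the two ends of the path. The path closes with a -0.9 kcal/mol reaction energy at ωB97M-V/def2-TZVP//B3LYP-D3(BJ)/def2-SVP in the gas phase, in electronic energy, between the minima at the two ends of the path.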